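Which bonds have to change in `CC(C)[O:2][C:5]1(CC(F)F)[N:7]=[N:9]1>>CC(C)[O:2][C:5]CC(F)F.[N:7]#[N:9]`? Two bonds break, C5-N7 and C5-N9, and the drawing shows no new bond forming between atoms that were apart. Look at what that does to the ring of three atoms, C5, N7 and N9: it opens. C5 keeps two neighbours, O2 of the isopropoxy group and the methylene carbon of the difluoroethyl chain. N7-N9, drawn double in the ring, leaves as the triple bond of dinitrogen. The step drawn here, read from left to right, is a loss of dinitrogen from a diazirine to a carbene.

Where do the structures come from? The saddle point and the minima on both sides were optimised at B3LYP-D3(BJ)/def2-SVP, and every other level you meet here is a single point on those structures. You now have some open questions. How high is the barrier at the geometry's own level? What do M06-2X/6-31G(d) and M06-2X/def2-TZVP give on the same structures? And how large is the reaction energy at each of them?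

Let us fix the convention: the setting, unless another is named: electronic energy, B3LYP-D3(BJ)/def2-SVP, the gas phase, with a barrier measured from the reactant at its lowest located minimum. For the opening of this ring, the calculation finds a 27.9 kcal/mol barrier above the reactant at its lowest located minimum, in electronic energy at B3LYP-D3(BJ)/def2-SVP in the gas phase. What comes out at the next level? There you read a 34.4 kcal/mol barrier above the reactant at its lowest located minimum, in electronic energy at M06-2X/6-31G(d)//B3LYP-D3(BJ)/def2-SVP in the gas phase. And at the third? The single points there leave you with a 32.5 kcal/mol barrier above the reactant at its lowest located minimum, in electronic energy at M06-2X/def2-TZVP//B3LYP-D3(BJ)/def2-SVP in the gas phase.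

Now turn to the two ends of the path, the ring on one side and the two separate products on the other. The optimisation level gives you a reaction energy that comes to 4.1 kcal/mol between the separate, relaxed molecules of the two sides, in electronic energy at B3LYP-D3(BJ)/def2-SVP in the gas phase. The next single point brings a reaction energy that comes to 7.5 kcal/mol between the separate, relaxed molecules of the two sides, in electronic energy at M06-2X/6-31G(d)//B3LYP-D3(BJ)/def2-SVP in the gas phase. The third brings a reaction energy that comes to 0.7 kcal/mol between the separate, relaxed molecules of the two sides, in electronic energy at M06-2X/def2-TZVP//B3LYP-D3(BJ)/def2-SVP in the gas phase.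

Back to the barrier, and this time set each single point against the geometry's own level. What is the shift for the first of them? From B3LYP-D3(BJ)/def2-SVP to M06-2X/6-31G(d)//B3LYP-D3(BJ)/def2-SVP the barrier, counted from the reactant at its lowest located minimum, rises by 6.5 kcal/mol; both barriers are in electronic energy in the gas phase. And for the second? From B3LYP-D3(BJ)/def2-SVP to M06-2X/def2-TZVP//B3LYP-D3(BJ)/def2-SVP the barrier, counted from the reactant at its lowest located minimum, rises by 4.6 kcal/mol; both barriers are in electronic energy in the gas phase.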